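Notes to self, forecast first and calculation after, on this step: `FC(F)(F)/C=[C:6](/[NH2+:3]c1ccc(Cl)cc1)[O-:9].[OH2:7]>>FC(F)(F)/C=[C:6](/[NH:3]c1ccc(Cl)cc1)[OH:9].[OH2:7]`.

To the forecaster this was a charge-separated tautomer that would relax into its neutral form with one water as relay. As drawn, from left to right, this step is a proton transfer step of an addition of a nitrogen nucleophile to a heterocumulene (the proton moves in the zwitterion over one relay molecule). Partner A is `[O-:9]/[C:6](=C\C(F)(F)F)[NH2+:3]c1ccc(Cl)cc1`, which bears H3, N3, C6 and O9, and partner B is `[OH2:7]`, which bears H7 and O7.

Reading the drawing: the reactant has a formal positive charge on N3 and a formal negative charge on O9, and both atoms sit on C6. A chlorophenyl ring hangs on N3, and the other carbon of the double bond at C6 carries the trifluoromethyl group. H3-N3 and O7-H7 break, while H3-O7 and O9-H7 form. On the right, O9 carries the former H7, N3 has lost H3, and the water holds H3 where it held H7.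

The forecaster argued that H3 would have moved noticeably and would still sit closer to N3 than to O7, since the nitrogen-hydrogen bond should be the most acidic and the water oxygen a willing acceptor. It reasoned that H7 would pass from neutral water to the anion with its bond to O7 only modestly stretched. The forecaster expected a low barrier because the step should be strongly downhill and the relay well prepared. It concluded that the transition state would be early.

Now the calculation. The level is ωB97M-V/def2-TZVP//B3LYP-D3(BJ)/ma-def2-SVP (with p functions on hydrogen) in a conductor-like polarizable continuum model of water and the energies are given in electronic energy with zero-point energy, unless something else is named; a barrier is counted from the separated molecules; the geometries were optimised in that medium too. Where does the whole step end up? The two sides are separated by a reaction energy of -9.2 kcal/mol in electronic energy with zero-point energy between the separate, relaxed molecules of the two sides at ωB97M-V/def2-TZVP//B3LYP-D3(BJ)/ma-def2-SVP (with p functions on hydrogen) in a conductor-like polarizable continuum model of water.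

And how high is the climb? First comes a barrier of 2.6 kcal/mol in electronic energy above the separated molecules at B3LYP-D3(BJ)/ma-def2-SVP (with p functions on hydrogen) in a conductor-like polarizable continuum model of water. The number to keep is a barrier of 2.8 kcal/mol in electronic energy with zero-point energy above the separated molecules at ωB97M-V/def2-TZVP//B3LYP-D3(BJ)/ma-def2-SVP (with p functions on hydrogen) in a conductor-like polarizable continuum model of water. The blind forecast of 4.0 kcal/mol for the barrier in electronic energy with zero-point energy above the separated molecules at ωB97M-V/def2-TZVP//B3LYP-D3(BJ)/ma-def2-SVP (with p functions on hydrogen) in a conductor-like polarizable continuum model of water lies 1.2 kcal/mol over the calculated value and counts as a hit.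

On to the geometry, starting at the nitrogen. The optimised structures have an H3-N3 distance of 1.05 Å at the reactant end of the path and then an H3-N3 distance of 1.39 Å at the transition state. The forecast of 1.20 Å for H3-N3 is 0.19 Å shorter than the calculated value.

Then the water. Its reacting bond has an O7-H7 distance of 0.98 Å at the reactant end of the path and then an O7-H7 distance of 1.09 Å at the transition state. The forecast of 1.08 Å for O7-H7 is 0.01 Å shorter than the calculated value and counts as a hit. For the two new bonds, O9-H7 at the transition state, 1.39 Å, is longer than H3-O7, 1.15 Å. The forecaster's guess that H3 would still sit closer to N3 than to O7 does not hold.

What does it cost to bring the partners into this shape? Partner A spends an electronic distortion energy of partner A of 33.3 kcal/mol at B3LYP-D3(BJ)/ma-def2-SVP (with p functions on hydrogen) in a conductor-like polarizable continuum model of water. Partner B spends an electronic distortion energy of partner B of 7.6 kcal/mol at B3LYP-D3(BJ)/ma-def2-SVP (with p functions on hydrogen) in a conductor-like polarizable continuum model of water. Against these stands an electronic interaction energy of -38.2 kcal/mol between the two distorted partners at the transition state at B3LYP-D3(BJ)/ma-def2-SVP (with p functions on hydrogen) in a conductor-like polarizable continuum model of water. As for the frontier orbitals, the gap from the HOMO of partner A to the LUMO of partner B at B3LYP-D3(BJ)/ma-def2-SVP (with p functions on hydrogen), 7.5 eV, and the gap from the HOMO of partner B to the LUMO of partner A at B3LYP-D3(BJ)/ma-def2-SVP (with p functions on hydrogen), 7.5 eV, are about the same.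

How far have the four bonds come, and where does the charge go? Charges are IAO charges and bond orders are Wiberg bond orders in the IAO basis, at B3LYP-D3(BJ)/ma-def2-SVP (with p functions on hydrogen). Between the partners, partner B has given up 0.15 e of charge at the transition state, and partner A has taken up 0.15 e of charge at the transition state. Around H3, the saddle point has H3-N3 with a bond order of 0.37 at the transition state and H3-O7 with a bond order of 0.50. Around H7, it has O7-H7 with a bond order of 0.57 and O9-H7 with a bond order of 0.30. The two bonds at C6 stand at N3-C6 with a bond order of 0.91 and O9-C6 with a bond order of 1.36.

Now the progress figures. On the side of H3, H3-N3 has made 53% of its change in bond order, and H3-O7 has made 54% of its change in bond order. On the side of H7, O7-H7 has made 35% of its change in bond order, and O9-H7 has made 35% of its change in bond order. The path has a single stage, and along the path O9-H7 and O7-H7 change together. The four forming and breaking bonds have made 44% of their change in bond order on average at the transition state. The blind forecast that the transition state would be early does not hold: the transition state is central.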